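Two bonds have to be made in `CC[C:6]#[N+:8][N-:1]C.CO[C@@H](C)[CH:4]=[O:9]>>CC[C:6]1=[N:8][N:1](C)[C@H:4]([C@H](C)OC)[O:9]1`: C6-O9 and N1-C4. As drawn, O9-C4 drops to a single bond and C6-N8 drops to a double bond. As drawn, from left to right, this step is a 1,3-dipolar cycloaddition of a nitrile imine to a carbonyl group. Partner A is `CC[C:6]#[N+:8][N-:1]C`, which bears N1, C6 and N8, and partner B is `CO[C@@H](C)[CH:4]=[O:9]`, which bears C4 and O9. The ethyl group sits on C6 and the methyl group on N1. C4 carries one hydrogen and a carbon that bears a methoxy group and a methyl group. The product is a ring of five atoms: C6, N8, N1, C4 and O9.

What has to be known? How close do the reacting atoms come at the saddle point, does an intermediate stand along the way, which partner gives electrons, what does bending each partner cost, and how high is the barrier?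

Geometry comes next. The optimised saddle point has lengths of 2.25 Å for C6-O9 and 2.09 Å for N1-C4 at the transition state. For scale, the finished ring has C6-O9 at 1.37 Å at the product end of the path and N1-C4 at 1.47 Å. How much bonding do those distances carry? Here, by bond order is meant the Wiberg bond order in the IAO basis, by charge the IAO charge. C6-O9 stands at 16% of its change in bond order at the transition state, and N1-C4 stands at 34% of its change in bond order. And the bonds drawn as multiple in the partners? The saddle point keeps a bond order of 1.59 for O9-C4 and a bond order of 2.22 for C6-N8. Where does that place it on the path? The two forming bonds have made 25% of their change in bond order on average, and this is an early transition state. Does an intermediate interrupt the path? The path has a single stage.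

Which way does charge move? Partner A has given up 0.23 e of charge at the transition state, and partner B has taken up 0.23 e of charge at the transition state.

Energies remain to be settled. What follows is electronic energy at B3LYP-D3(BJ)/def2-SVP in the gas phase, with each barrier counted from the complex of the two partners, wherever nothing else is named. The frontier orbitals can be set beside the charge flow: the gap from the HOMO of partner B to the LUMO of partner A, 6.5 eV, is larger than the gap from the HOMO of partner A to the LUMO of partner B, 4.6 eV. What does it cost to bend each partner into shape? The electronic distortion energy of partner A at B3LYP-D3(BJ)/def2-SVP in the gas phase, 14.5 kcal/mol, is larger than that of partner B, 7.7 kcal/mol. Against that cost stands an electronic interaction energy of -25.6 kcal/mol between the two distorted partners at the transition state at B3LYP-D3(BJ)/def2-SVP in the gas phase. How high is the climb? The calculation gives a 4.9 kcal/mol barrier at B3LYP-D3(BJ)/def2-SVP in the gas phase, in electronic energy, above the complex of the two partners. Where does the step end? The ring closes with a reaction energy of -48.8 kcal/mol at B3LYP-D3(BJ)/def2-SVP in the gas phase, in electronic energy, between the minima at the two ends of the path.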